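Look at what sits around the two carbons that matter in this drawing: `COc1cc2c([c:8]c1OC[CH:3]=[CH2:6])[C@H]1N(S(C)(=O)=O)C[C@@H]2c2c(OC)c(OC)c(OC)cc2CC1>>COc1cc2c([C@@H]3CCc4cc(OC)c(OC)c(OC)c4[C@H]2CN3S(=O)(=O)C)[c:8]2[C@H:3]([CH2:6])COc21`. C8 is the aromatic ring carbon with the unpaired electron. One of its ring neighbours carries the allyl ether oxygen, and the other carries the carbon bonded to the nitrogen of the methanesulfonyl group. C3 is the inner alkene carbon, one methylene group away from that oxygen, and C6 is the terminal carbon of the same alkene. Two things have to change: C3-C8 forms, and C6-C3 becomes a single bond. In the product the unpaired electron sits on C6, a methylene group hanging off the new ring.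

The change drawn is a closure of a five-membered ring by an aryl radical on an allyl group.

The forecaster reasoned that an aryl radical with its electron in an in-plane orbital was very reactive. It argued that trading an alkene pi bond for a strong carbon-carbon bond should release a lot of energy. The forecaster expected an early transition state with a long forming bond. It also expected the short tether and the twist of the alkene toward C8 to add to the barrier.

How far apart are the two carbons at the saddle point, and what happens to the alkene bond there? The reactant has C6-C3 at 1.32 Å at the start of the path. Next in the calculation comes C3-C8 measuring 2.37 Å in the transition state, with a C6-C3 separation of 1.34 Å at the saddle. The guess of 2.29 Å for C3-C8 is 0.08 Å shorter than the calculated value. For the finished ring, the computed structure has C3-C8 measuring 1.52 Å at the path's product end and C6-C3 measuring 1.48 Å at the end of the path.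

Now for what a synthetic chemist wants to know most: how high is this step? Behind energies and coordinates stands OrbMol v2, a neural network potential. Here the measure is gas-phase electronic energy, from the minimum at the start of the path. The ring closure faces a 2.0 kcal/mol barrier. The blind guess of 5.0 kcal/mol for the barrier lies 3.0 kcal/mol over the calculated value. As for where the step lands, the computation yields a -34.8 kcal/mol reaction energy, from the first minimum to the last. The path was followed from one initial conformer. The potential approximates ωB97M-V/def2-TZVPD.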